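`C[C:5](C[N:4](N)[C:8](N)=O)=[O:2]`

N4-C5 and C8-O2 have to be made and N4-C8 has to be broken in `C[C:5](C[N:4](N)[C:8](N)=O)=[O:2]>>C[C@:5]1([O:2][C:8](N)=O)C[N:4]1N`. What is called its class here: steps of two public data sets, computed anew, whose bonds form, break and change in order between the same elements and in the same pattern as this one's. The reactant is an open chain with no ring and no formal charge. C5 is a ketone carbon: it bears a methyl group, a methylene group and O2, to which it is doubly bonded. That methylene group links C5 to N4, and the two atoms to be joined stand one carbon apart in the chain. N4 carries three substituents: the methylene group, an amino group and C8. C8 is the carbon of a carbamoyl group, with an amino group and a doubly bonded oxygen of its own, and that oxygen is a different atom from O2. Along the chain, C8 and O2 stand at the two ends of the sequence C8, N4, the methylene carbon, C5, O2. In this step N4-C8 breaks, N4-C5 forms, C8-O2 forms, and C5-O2 drops to a single bond. At the saddle point the reacting atoms N4, C5, O2 and C8 form a ring of four atoms. The product holds a three-membered ring, an aziridine, made of N4, C5 and the methylene carbon, and N4 keeps its amino group. C5 now bears the methyl group and O2, and O2 carries the carbamoyl group through the new bond C8-O2. With four different substituents, C5 is a stereocentre, drawn as a single enantiomer. Geometries from B3LYP-D3(BJ)/def2-SVP; on them electronic energies in the gas phase, barriers from the minimum at the reactant end of the path. This step's barrier is 65.1 kcal/mol at B3LYP/def2-SVP and 64.8 kcal/mol at B3LYP-D3(BJ)/def2-SVP: it moves by -0.3 kcal/mol. For that change the class's median is -0.3 kcal/mol over 96 steps computed alike; eight of ten lie between -1.0 kcal/mol and +0.2 kcal/mol; this step lies inside that span. A small median move, -0.3 kcal/mol: what counts on a next step of this class computed alike is the allowance, 0.7 kcal/mol around the barrier at B3LYP/def2-SVP with the median added: it held in eight of ten or more of these steps. On this step itself 65.1 kcal/mol with the median added gives 64.8 kcal/mol, 0.0 kcal/mol from the 64.8 kcal/mol at B3LYP-D3(BJ)/def2-SVP: within that allowance; taken as it is, the barrier at B3LYP/def2-SVP misses that at B3LYP-D3(BJ)/def2-SVP by 0.3 kcal/mol; this step is itself among the 96 steps counted.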